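`C[C:5]([CH3:2])=[C:8](C)[N-:4][N+:6]#[C:9]c1ccncc1`

The bond to make is H2-C9 and the bond to break is H2-C2, in this reaction: `C[C:5]([CH3:2])=[C:8](C)[N-:4][N+:6]#[C:9]c1ccncc1>>C[C:5](=[CH2:2])/[C:8](C)=[N:4]\[N:6]=[CH:9]\c1ccncc1`.

The step drawn here, read from left to right, is a [1,6] shift of hydrogen from a methyl group, cis to the dipole on the far carbon of the vinyl group, to the nitrile carbon of an N-vinyl nitrile imine, giving an azine. This shift is one of two rival steps of this nitrile imine, and this calculation does not show it to beat the other, ring closure to a 4H-pyrazole.

The starting molecule is a nitrile imine. C9 is triple-bonded to N6, which carries the plus charge, and N6 is joined to N4, which carries the minus charge. N4 is bonded to C8, and C8 is double-bonded to C5. C8 also carries a methyl group. C5 carries two methyl groups: C2 is the carbon of one of them, with H2 among its three hydrogens. C9 carries a pyridine ring, attached through the ring carbon opposite the ring nitrogen, and has no hydrogen of its own.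

The product is a neutral azine with no formal charges. H2 passes from C2 to C9, and C9 then bears this one hydrogen beside the pyridine ring. C2 is left with two hydrogens as a methylene end, and C2-C5 rises to a double bond. C5-C8 drops to a single bond. C8-N4 rises to a double bond. N6-C9 is drawn as a double bond on this side.

The two levels differ in how the energy is computed, not in the structures: the geometries are those of B3LYP-D3(BJ)/def2-SVP; a reaction energy is the difference between the reactant and the product, each at its lowest located minimum; the comparison is of electronic energies in the gas phase. At M06-2X/def2-TZVP this step's reaction energy is -24.1 kcal/mol; at ωB97M-V/def2-TZVP it is -29.7 kcal/mol: a shift of -5.6 kcal/mol. Among the 99 steps counted for this class, the median shift is -3.7 kcal/mol, with eight of ten between -5.1 kcal/mol and -2.9 kcal/mol; this step is among those counted and lies under that span. For a further step of this class, take 3.7 kcal/mol off the value at M06-2X/def2-TZVP, and the result estimates that step's reaction energy at ωB97M-V/def2-TZVP, allowing 1.4 kcal/mol, as far as that span reaches from the median; such a margin covers the move from one level to the other and says nothing of the error left at the second. This step by the rule: -24.1 kcal/mol less 3.7 kcal/mol comes to -27.8 kcal/mol; at ωB97M-V/def2-TZVP the calculation gives -29.7 kcal/mol; the difference, 1.9 kcal/mol, is outside the margin; if the 3.7 kcal/mol is left out, the gap comes to 5.6 kcal/mol.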